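What can be read off the drawings before anything is computed? `C/[CH:5]=[S+:6]/[O-:8]` has a methyl group on C5. C5 is doubly bonded to S6, S6 carries the positive formal charge, and O8 carries the negative one. `CO[CH:4]=[CH2:9]` has a methoxy group on C4, and C4 is doubly bonded to C9, an unsubstituted methylene end. Each molecule thus brings one substituted carbon, and the reacting ends are C5 and O8 on one side, C4 and C9 on the other.

What has to happen? Two new bonds must form and a ring of five atoms must close, with S6 inside it. Which ends meet is the open question. One pair of paths joins the substituted carbon C4 to oxygen: O8-C4 forms and C5-C9 forms, as in `C/[CH:5]=[S+:6]/[O-:8].CO[CH:4]=[CH2:9]>>CO[C@@H:4]1[O:8][S:6][C@H:5](C)[CH2:9]1`. The other pair joins it to carbon: C5-C4 forms and O8-C9 forms, as in `C/[CH:5]=[S+:6]/[O-:8].CO[CH:4]=[CH2:9]>>CO[C@@H:4]1[C@H:5](C)[S:6][O:8][CH2:9]1`. In all four paths C5-S6 drops to a single bond and C4-C9 drops to a single bond. Each pair then divides into an endo and an exo path: `CO[C@H]1C[C@@H](C)SO1` and `CO[C@H]1C[C@H](C)SO1` are the rings of the first pair, `CO[C@H]1COS[C@H]1C` and `CO[C@H]1COS[C@@H]1C` those of the second.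

What would one expect from these structures alone? The forecaster reasoned that the methoxy group would push electron density onto C9. It reasoned that C5 would take up electrons most readily. The forecaster judged that the best orbital match would join C5 to C9 and O8 to C4. It argued that the neighbouring oxygen would stabilize the forming carbon-oxygen bond at C4. The forecaster argued that joining C5 to C4 would put the two substituted centres together and would lose that match. It thought that the endo arrangement would press the methoxy group against the methyl group and oxygen of the other molecule. The forecaster expected that both paths with C4 at O8 would lie below both paths with C5 at C4 and that exo would lie below endo within each pair.

For the energies, the level is ωB97M-V/def2-TZVP//B3LYP-D3(BJ)/def2-SVP in the gas phase and the energies are given in electronic energy, unless something else is named; a barrier is counted from the separated molecules. The blind forecast that the barriers would rise in the order the exo substituted carbon at oxygen path, the endo substituted carbon at oxygen path, the exo substituted carbon at carbon path and the endo substituted carbon at carbon path does not hold: in rising order of the barrier in electronic energy above the separated molecules at ωB97M-V/def2-TZVP//B3LYP-D3(BJ)/def2-SVP in the gas phase: the endo substituted carbon at oxygen path, 14.5 kcal/mol, and the exo substituted carbon at oxygen path, 15.1 kcal/mol, about the same; the endo substituted carbon at carbon path, 25.7 kcal/mol; the exo substituted carbon at carbon path, 26.9 kcal/mol.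

What separates the two paths at oxygen? The barrier in electronic energy above the separated molecules at ωB97M-V/def2-TZVP//B3LYP-D3(BJ)/def2-SVP in the gas phase of the endo substituted carbon at oxygen path and that of the exo substituted carbon at oxygen path lie 0.6 kcal/mol apart, which counts as about the same. The endo substituted carbon at oxygen path and the exo substituted carbon at oxygen path lie too close to name a winner. And how far apart do the two pairs stand? The barrier in electronic energy above the separated molecules at ωB97M-V/def2-TZVP//B3LYP-D3(BJ)/def2-SVP in the gas phase of the endo substituted carbon at carbon path lies 11.2 kcal/mol above that of the endo substituted carbon at oxygen path. The series as a whole spans a range of 12.4 kcal/mol between the lowest and the highest value of the barrier in electronic energy above the separated molecules at ωB97M-V/def2-TZVP//B3LYP-D3(BJ)/def2-SVP in the gas phase in the series.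

A sceptic also asks how far such heights hang on the method. The calculation used for the geometries has a barrier on the endo substituted carbon at oxygen path of 3.6 kcal/mol in electronic energy above the separated molecules at B3LYP-D3(BJ)/def2-SVP in the gas phase and a barrier on the exo substituted carbon at oxygen path of 4.8 kcal/mol in electronic energy above the separated molecules at B3LYP-D3(BJ)/def2-SVP in the gas phase. For the remaining two it has a barrier on the endo substituted carbon at carbon path of 14.2 kcal/mol in electronic energy above the separated molecules at B3LYP-D3(BJ)/def2-SVP in the gas phase and a barrier on the exo substituted carbon at carbon path of 15.4 kcal/mol in electronic energy above the separated molecules at B3LYP-D3(BJ)/def2-SVP in the gas phase.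

Next come the saddle points themselves. Bond orders are Wiberg bond orders in the IAO basis and charges are IAO charges, at B3LYP-D3(BJ)/def2-SVP. The transition state is early in all four paths. How far have the forming bonds come on each path? Take the two oxygen paths: on average the two forming bonds stand at 31% of their change in bond order at the transition state of the endo substituted carbon at oxygen path, and on average the two forming bonds stand at 30% of their change in bond order at the transition state of the exo substituted carbon at oxygen path. Then the two carbon paths: on average the two forming bonds stand at 39% of their change in bond order at the transition state of the endo substituted carbon at carbon path, and on average the two forming bonds stand at 39% of their change in bond order at the transition state of the exo substituted carbon at carbon path.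

Do the two forming bonds of one path keep pace? At the transition state of the endo substituted carbon at oxygen path, C5-C9 is further along than O8-C4, and at the transition state of the exo substituted carbon at oxygen path, O8-C4 is less advanced than C5-C9. C5-C4 and O8-C9 are about equally far along at the transition state of the exo substituted carbon at carbon path. Synchronicity puts a figure on the question: in rising order of the synchronicity at the transition state: the endo substituted carbon at oxygen path, 0.63, and the exo substituted carbon at oxygen path, 0.65, about the same; the endo substituted carbon at carbon path, 0.92; the exo substituted carbon at carbon path, 0.98.

Does the share of bond change at the transition state go along with the barrier here?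

Among the four paths, in every pair that differs in both, the lower barrier in electronic energy above the separated molecules at ωB97M-V/def2-TZVP//B3LYP-D3(BJ)/def2-SVP in the gas phase goes with the smaller mean share of their change in bond order that the two forming bonds have made at the transition state; in one further pair the barrier differs though that share does not.

Now the charges. For O8, in rising order of the charge on O8 at the transition state: the endo substituted carbon at oxygen path, -0.80 e, and the exo substituted carbon at oxygen path, -0.80 e, about the same; the endo substituted carbon at carbon path, -0.70 e, and the exo substituted carbon at carbon path, -0.69 e, about the same. The methoxy-bearing carbon shows C4 with a charge of 0.12 e at the transition state of the endo substituted carbon at oxygen path and C4 with a charge of 0.13 e at the transition state of the exo substituted carbon at oxygen path. On the carbon paths it shows C4 with a charge of 0.04 e at the transition state of the endo substituted carbon at carbon path and C4 with a charge of 0.03 e at the transition state of the exo substituted carbon at carbon path.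

Does the charge on O8 at the transition state go along with the barrier here?

Among the four paths, in every pair that differs in both, the lower barrier in electronic energy above the separated molecules at ωB97M-V/def2-TZVP//B3LYP-D3(BJ)/def2-SVP in the gas phase goes with the more negative charge on O8 at the transition state; in one further pair the barrier differs though that charge does not.

Now the finished rings. In rising order of the reaction energy in electronic energy between the separate, relaxed molecules of the two sides at ωB97M-V/def2-TZVP//B3LYP-D3(BJ)/def2-SVP in the gas phase: the exo substituted carbon at oxygen path, -40.0 kcal/mol, and the endo substituted carbon at oxygen path, -39.8 kcal/mol, about the same; the endo substituted carbon at carbon path, -29.9 kcal/mol, and the exo substituted carbon at carbon path, -29.7 kcal/mol, about the same.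

Does the reaction energy go along with the barrier here?

Among the four paths, in every pair that differs in both, the lower barrier in electronic energy above the separated molecules at ωB97M-V/def2-TZVP//B3LYP-D3(BJ)/def2-SVP in the gas phase goes with the lower reaction energy between the separate, relaxed molecules of the two sides; in one further pair the barrier differs though the reaction energy does not.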